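Let us put the step on the board: `COC(=O)[C:3]#[N+:1][S-:6].CO/[CH:5]=[CH:9]/C=O>>COC(=O)[C:3]1=[N:1][S:6][C@H:5](OC)[C@H:9]1C=O`. The ester group sits on C3, and C3 is joined to N1, which carries S6. N1 bears a formal positive charge and S6 a formal negative one. On the other molecule, a methoxy group sits on C5 and a formyl group on C9, and these two carbons share the double bond.

The step drawn here, read from left to right, is a 1,3-dipolar cycloaddition of a nitrile sulfide to an alkene.

Reading across the arrow, C3-C9 forms and S6-C5 forms, so a five-membered ring closes through C3, N1, S6, C5 and C9. C9-C5 drops to a single bond, and C3-N1 drops from a triple to a double bond. Now the questions we want to ask of this step. How high is the climb to its saddle point? Which kind of energy do we quote for that climb, and from which zero do we count it?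

We begin by fixing our terms: the level is ωB97M-V/def2-TZVP//B3LYP-D3(BJ)/def2-SVP in the gas phase and the energies are given in electronic energy, unless something else is named; a barrier is counted from the separated molecules. For this saddle point, the calculation gives a barrier of 7.1 kcal/mol in electronic energy above the separated molecules at ωB97M-V/def2-TZVP//B3LYP-D3(BJ)/def2-SVP in the gas phase.

Now we walk through the kinds of energy, one at a time. With the vibrational ground level in the count, we write a barrier of 7.5 kcal/mol in electronic energy with zero-point energy above the separated molecules at ωB97M-V/def2-TZVP//B3LYP-D3(BJ)/def2-SVP in the gas phase. Enthalpy is the next kind, and here we have a barrier of 7.3 kcal/mol in enthalpy above the separated molecules at ωB97M-V/def2-TZVP//B3LYP-D3(BJ)/def2-SVP in the gas phase. Free energy comes next, and the harmonic treatment gives a barrier of 20.1 kcal/mol in free energy (harmonic, 1 atm) above the separated molecules at ωB97M-V/def2-TZVP//B3LYP-D3(BJ)/def2-SVP in the gas phase. Now we turn to the treatment of the low modes, and the board shows a barrier of 20.9 kcal/mol in free energy (low modes after Grimme, 1 atm) above the separated molecules at ωB97M-V/def2-TZVP//B3LYP-D3(BJ)/def2-SVP in the gas phase.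

One choice remains among the free energies. The standard state of a free energy for dissolved molecules is the reference concentration at which each species is counted, in place of a reference pressure. On that footing, the harmonic treatment gives a barrier of 18.2 kcal/mol in free energy (harmonic, 1 M) above the separated molecules at ωB97M-V/def2-TZVP//B3LYP-D3(BJ)/def2-SVP in the gas phase. The low modes after Grimme give a barrier of 19.0 kcal/mol in free energy (low modes after Grimme, 1 M) above the separated molecules at ωB97M-V/def2-TZVP//B3LYP-D3(BJ)/def2-SVP in the gas phase.

From where do we count? Up to now, our zero has been the separated molecules. The two partners also form a complex, and that complex offers a second zero. From there, the calculation has a barrier of 13.1 kcal/mol in electronic energy above the complex of the two partners at ωB97M-V/def2-TZVP//B3LYP-D3(BJ)/def2-SVP in the gas phase. The same zero, taken in free energy, gives a barrier of 17.2 kcal/mol in free energy (harmonic, 1 M) above the complex of the two partners at ωB97M-V/def2-TZVP//B3LYP-D3(BJ)/def2-SVP in the gas phase.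

How far apart do the two zeros lie? Counted from the complex of the two partners the barrier in electronic energy at B3LYP-D3(BJ)/def2-SVP in the gas phase is 8.7 kcal/mol higher than counted from the separated molecules. The depth of the complex is no sharp number here: in a double-zeta basis close partners borrow each other's basis functions, and that lowers both the complex and the transition state by a few kcal/mol against the separated molecules.

Where does the step lead? We find a reaction energy in electronic energy between the minima at the two ends of the path at ωB97M-V/def2-TZVP//B3LYP-D3(BJ)/def2-SVP in the gas phase that comes to -41.6 kcal/mol. We note a reaction energy in electronic energy between the minima at the two ends of the path at B3LYP-D3(BJ)/def2-SVP in the gas phase that comes to -29.3 kcal/mol.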